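Start with what you can read off the drawing, `C[C:4](C/[N:2]=[CH:9]\O)=[O:1]>>C[C:4]12C[N:2]1[CH:9](O)[O:1]2`: a methyl group and a methylene group sit on the carbonyl carbon C4, and a hydroxyl group and one hydrogen sit on C9. Sorted by what happens to the bonds, this step stands with steps that start from one molecule, from two public data sets, recomputed alike, in which likewise a carbon-nitrogen bond forms, a carbon-oxygen bond forms, a carbon-nitrogen double bond becomes a single bond and a carbon-oxygen double bond becomes a single bond. In the steps of one class the same bonds change and the same ones share an atom; the members have at most 8 non-hydrogen atoms. What is the reactant? It is one open chain, with a ketone at one end, where C4 carries a double bond to O1, and the methylene carbon links C4 to N2. N2 in turn carries a double bond to C9. Which atoms meet? C4 and N2 are linked through the methylene carbon, and C4-N2 forms between them. The other pair is C9 and O1, and C9-O1 forms. What becomes of the two double bonds? C4-O1 drops to a single bond, and C9-N2 drops to a single bond. What is new in the product? Two rings share the C4-N2 bond: a three-membered ring of C4, N2 and the methylene carbon, and a four-membered ring of C4, N2, C9 and O1. C4 now bears O1, N2, the methyl group and the methylene carbon; C9 bears N2, O1, the hydroxyl group and its hydrogen; N2 has three carbon neighbours, and O1 has two. Both barriers are electronic energies in the gas phase, counted from the minimum at the reactant end of the path, on geometries from B3LYP-D3(BJ)/def2-SVP. The barrier of this step: 65.4 kcal/mol at B3LYP-D3(BJ)/def2-SVP; 60.3 kcal/mol at ωB97M-V/def2-TZVP; the move, -5.1 kcal/mol. Over 36 steps of the class, computed alike, that change has a median of -4.5 kcal/mol; its middle eight tenths run from -8.3 kcal/mol to -3.0 kcal/mol: this step lies inside that span. For a next step computed alike expect the barrier at ωB97M-V/def2-TZVP within 3.8 kcal/mol of its barrier at B3LYP-D3(BJ)/def2-SVP plus the class's median: it held in eight of ten or more of these steps. On this step itself the barrier at B3LYP-D3(BJ)/def2-SVP lies 5.1 kcal/mol from the one at ωB97M-V/def2-TZVP; the median added brings it to 60.9 kcal/mol, 0.6 kcal/mol away: within the allowance. This step is itself among the 36 steps counted.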